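`C/[C:4](CC#N)=[S+:7]\[O-:2].c1coc([C:8]#[CH:9])n1`

Start with what sits on the reacting atoms. On the sulfine side, carbon C4 carries a methyl group and a cyanomethyl group and is double-bonded to sulfur S7, which holds oxygen O2. On the alkyne side, C8 carries an oxazole ring and C9 carries a hydrogen. The reaction as drawn is `C/[C:4](CC#N)=[S+:7]\[O-:2].c1coc([C:8]#[CH:9])n1>>C[C@:4]1(CC#N)[S:7][O:2][CH:9]=[C:8]1c1ncco1`.

As drawn, from left to right, this step is a 1,3-dipolar cycloaddition of a sulfine (a thiocarbonyl oxide) to an alkyne.

C4-C8 and O2-C9 are the two new bonds, and they close a five-membered ring of C4, S7, O2, C9 and C8. C8-C9 drops to a double bond and C4-S7 drops to a single bond.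

The forecaster reasoned that the oxazole ring on C8 should lower the alkyne's empty orbital and make the alkyne a good partner for the carbon end of the dipole. The forecaster thought that the cyanomethyl group on C4 would slightly damp the nucleophilic character of the dipole. The methyl group should also make the new quaternary carbon harder to build. It concluded that the barrier would lie somewhat above those of very reactive dipoles.

The forecaster reasoned that two new sigma bonds should more than pay for the alkyne pi bond and the pi system of the dipole. It expected the weak sulfur-oxygen single bond and the quaternary carbon of the product to take some of that back. It concluded that the product would lie clearly below the separated molecules.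

Now for the energies. The level is ωB97M-V/def2-TZVP//B3LYP-D3(BJ)/def2-SVP in the gas phase and the energies are given in electronic energy, unless something else is named; a barrier is counted from the separated molecules. For the climb to the saddle point, the calculation gives a 19.7 kcal/mol barrier in electronic energy above the separated molecules at ωB97M-V/def2-TZVP//B3LYP-D3(BJ)/def2-SVP in the gas phase. The blind forecast of 22.0 kcal/mol for the barrier in electronic energy above the separated molecules at ωB97M-V/def2-TZVP//B3LYP-D3(BJ)/def2-SVP in the gas phase was 2.3 kcal/mol too high.

Zero-point energy is the vibrational energy that a molecule keeps even at absolute zero. With that term included, the step shows a 20.8 kcal/mol barrier in electronic energy with zero-point energy above the separated molecules at ωB97M-V/def2-TZVP//B3LYP-D3(BJ)/def2-SVP in the gas phase. Enthalpy is the next correction, and here the step has a 20.2 kcal/mol barrier in enthalpy above the separated molecules at ωB97M-V/def2-TZVP//B3LYP-D3(BJ)/def2-SVP in the gas phase.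

Free energy comes next, with a 34.1 kcal/mol barrier in free energy (harmonic, 1 atm) above the separated molecules at ωB97M-V/def2-TZVP//B3LYP-D3(BJ)/def2-SVP in the gas phase. Going from electronic energy to free energy (harmonic, 1 atm) at B3LYP-D3(BJ)/def2-SVP in the gas phase raises the barrier, counted from the separated molecules, by 14.4 kcal/mol. Treating the low modes separately, the calculation arrives at a 34.8 kcal/mol barrier in free energy (low modes after Grimme, 1 atm) above the separated molecules at ωB97M-V/def2-TZVP//B3LYP-D3(BJ)/def2-SVP in the gas phase. Moving the harmonic result to the other standard state yields a 32.2 kcal/mol barrier in free energy (harmonic, 1 M) above the separated molecules at ωB97M-V/def2-TZVP//B3LYP-D3(BJ)/def2-SVP in the gas phase. That same standard state with the low-mode treatment yields a 32.9 kcal/mol barrier in free energy (low modes after Grimme, 1 M) above the separated molecules at ωB97M-V/def2-TZVP//B3LYP-D3(BJ)/def2-SVP in the gas phase.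

Where does the step lead? The step shows a reaction energy in electronic energy between the separate, relaxed molecules of the two sides at ωB97M-V/def2-TZVP//B3LYP-D3(BJ)/def2-SVP in the gas phase that comes to -57.6 kcal/mol. The blind forecast of -38.0 kcal/mol for the reaction energy in electronic energy between the separate, relaxed molecules of the two sides at ωB97M-V/def2-TZVP//B3LYP-D3(BJ)/def2-SVP in the gas phase was 19.6 kcal/mol too high. The path shows a reaction energy in electronic energy between the minima at the two ends of the path at ωB97M-V/def2-TZVP//B3LYP-D3(BJ)/def2-SVP in the gas phase that comes to -50.5 kcal/mol. The same path shows a reaction energy in electronic energy between the minima at the two ends of the path at B3LYP-D3(BJ)/def2-SVP in the gas phase that comes to -58.7 kcal/mol.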